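What has to happen to the bonds in `N[C:3](O)=[O:9].[H]/N=[N:2]/[CH2:7]C>>[H]/N=[N:2]\[C:3](N)(O)[O:9][CH2:7]C`, and what does the calculation give for the barrier of this step?

Two bonds have to be made, N2-C3 and C7-O9, one has to be broken, C7-N2, and C3-O9 drops to a single bond. Steps of two public data sets, computed anew, with the same pattern of forming, breaking and order-changing bonds between the same elements make up its class.

Let us take the molecules one at a time. The first is carbamic acid, `N[C:3](=[O:9])O`. Its central carbon, C3, carries an amino group and a hydroxyl group, and O9 is joined to C3 by a double bond. The second is ethyldiazene, `[H]/N=[N:2]/[CH2:7]C`. N2 is doubly bonded to a second nitrogen, which carries one hydrogen, and singly bonded to C7. C7 is the methylene carbon of an ethyl group, with two hydrogens and a methyl group on it. Both molecules are neutral as drawn, and neither contains a ring.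

Now follow the atoms. The ethyl group leaves N2 and attaches through C7 to O9, while N2 attaches to C3. Each end of the broken C7-N2 bond finds a partner at one end of the carbon-oxygen double bond: N2 goes to C3, and C7 goes to O9. At the saddle point the reacting atoms N2, C3, O9 and C7 form a ring of four atoms. No hydrogen changes its atom in this step, and the amino group and the hydroxyl group stay on C3.

In the product, `[H]/N=[N:2]\[C:3](N)(O)[O:9][CH2:7]C`, C3 bears four single bonds, to N2, O9, the amino group and the hydroxyl group, and O9 bears the ethyl group.

Barriers from the separated molecules, in electronic energy, in the gas phase, on geometries optimised at B3LYP-D3(BJ)/def2-SVP. -5.6 kcal/mol: by so much this step's barrier moves from B3LYP/def2-SVP, 78.0 kcal/mol, to B3LYP-D3(BJ)/def2-SVP, 72.4 kcal/mol. Over 121 steps of the class, computed alike, that change has a median of -5.4 kcal/mol; its middle eight tenths run from -7.3 kcal/mol to -4.1 kcal/mol: this step lies inside that span. A next step of this class computed alike: its barrier at B3LYP/def2-SVP plus the class's median, give or take 1.9 kcal/mol, is what to expect at B3LYP-D3(BJ)/def2-SVP: it held in eight of ten or more of these steps. On this step itself 78.0 kcal/mol with the median added gives 72.6 kcal/mol, 0.2 kcal/mol from the 72.4 kcal/mol at B3LYP-D3(BJ)/def2-SVP: within that allowance; without the median added the miss is 5.6 kcal/mol; this step is itself among the 121 steps counted.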